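The starting material is an open chain: an imidate carbon that carries an imine nitrogen and an aminooxy group, joined to an alkene carbon with a methyl group, whose neighbour bears a hydroxyl group. In the product the aminooxy group sits on the carbon with the hydroxyl group, and a ketenimine unit is left. `[H]/N=[C:2]([O:3]N)/[C:8](C)=[CH:7]/O>>C[C:8](=[C:2]=N)[CH:7](O)[O:3]N` As drawn, C7-O3 forms and C2-O3 breaks, the reacting atoms making a ring of four atoms at the transition state.

In e, and in the order reactant end of the path, transition state, product end, the labelled atoms bear these IAO charges, at B3LYP-D3(BJ)/def2-SVP: C7 0.06, 0.23, 0.28; C8 -0.07, -0.22, -0.16; C2 0.33, 0.30, 0.19; O3 -0.31, -0.31, -0.32. C8 is the alkene carbon that holds the methyl group, between the imidate carbon and the enol carbon, and the largest shift toward negative charge among the labelled atoms on the way to the transition state is C8's: 0.15 e. C7 is the enol carbon with the hydroxyl group, the atom that receives the aminooxy oxygen, and on the way to the transition state C7 has become more positive by 0.17 e: the largest such shift among the labelled atoms. By the transition state the larger part of the shift in charge on the labelled atoms has taken place.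

Bond by bond, the Wiberg order (IAO basis, at B3LYP-D3(BJ)/def2-SVP) at the reactant end of the path, the transition state, the product end: C7-O3 0.01, 0.44, 0.95; C2-O3 0.97, 0.52, 0.01; C8-C7 1.71, 1.18, 0.95; C2-C8 1.05, 1.36, 1.73. Over the bonds that form or break (C7-O3 and C2-O3), and not over those that only change their order, the synchronicity at the transition state comes to 1.00; at 1 all of them would have gone through the same share of their change in bond order. Added up over the changing bonds that end at one atom, the Wiberg orders at the reactant end of the path, at the transition state and at the product end come to: C8 (C8-C7 and C2-C8): 2.76, 2.54, 2.68, lowest at the transition state; C7 (C7-O3 and C8-C7): 1.72, 1.62, 1.90, lowest at the transition state. For this transfer of the aminooxy oxygen O3 along the carbon chain the calculation finds a 65.2 kcal/mol barrier in electronic energy above the minimum at the reactant end of the path at ωB97M-V/def2-TZVP//B3LYP-D3(BJ)/def2-SVP in the gas phase.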